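Bonds to make and break in `CC[C:2](=[O:3])/[CH:6]=[C:4](/C)[O:5][C:1](=O)c1ccccc1>>CC/[C:2]([O:3][C:1](=O)c1ccccc1)=[CH:6]/[C:4](C)=[O:5]`: O3-C1 has to form, O5-C1 has to break. The step drawn here, read from left to right, is a 1,5-shift of an acyl group between the two oxygens of an enol ester of a 1,3-dicarbonyl compound.

Start with the reactant. C2 is a ketone carbon: it carries the ethyl group, a double bond to O3 and a single bond to C6. C6 bears one hydrogen and a double bond to C4. C4 carries a methyl group and O5, a single-bonded oxygen that links it to C1. C1 is the carbonyl carbon of the benzoyl group, with an unlabelled carbonyl oxygen and the phenyl group on it. The atoms O3, C2, C6, C4 and O5 make a chain of five, with an oxygen at each end. One end of that chain bears the ethyl group and the other the methyl group, so the two oxygens are different. As drawn, C2 and O5 stand on the same side of the C6-C4 double bond.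

The benzoyl group changes oxygen: it leaves O5 and lands on O3, and C1 keeps its carbonyl oxygen and its phenyl group. The chain between the two oxygens has to change with it: C2-C6 rises to a double bond, C6-C4 drops to a single bond, C4-O5 rises to a double bond and O3-C2 drops to a single bond. The ethyl group, the methyl group and the hydrogen on C6 stay on their carbons.

New in the product: O3 is the ester oxygen on C2, and C4 is a ketone carbon with O5 as its carbonyl oxygen. As drawn, O3 and C4 stand on the same side of the C2-C6 double bond.

Electronic energies in the gas phase, barriers from the reactant at its lowest located minimum; both levels on geometries from B3LYP-D3(BJ)/def2-SVP. 15.4 kcal/mol at B3LYP-D3(BJ)/def2-SVP, 16.4 kcal/mol at ωB97M-V/def2-TZVP: this step's barrier moves by +1.0 kcal/mol between the two. The 160 steps of its class computed alike show +1.8 kcal/mol in the median for that change, eight of ten between +1.0 kcal/mol and +2.9 kcal/mol: this step lies at the lower edge of that span. Add the class's median to a barrier at B3LYP-D3(BJ)/def2-SVP: in eight of ten or more of these steps the sum lay within 1.1 kcal/mol of the barrier at ωB97M-V/def2-TZVP; on a next step of the class allow for as much. Tried on this step: 17.2 kcal/mol expected, 16.4 kcal/mol found at ωB97M-V/def2-TZVP: off by 0.8 kcal/mol, inside the allowance.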